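Problem. Methane adds across the carbon-carbon double bond of a ketene that carries an ester group: `NOC(=O)[CH:7]=[C:2]=O.[CH4:5]>>NOC(=O)[CH2:7][C:2](=O)[CH3:5]`. How high is the barrier, and how long are the three forming and breaking bonds, C7-H5, C5-C2 and C5-H5, at the transition state? On the convention of the answer: the level is B3LYP-D3/TZVP in the gas phase and the energies are given in electronic energy, unless something else is named; a barrier is counted from the separate reactants, each as the data set optimised it on its own. The RGD1 data set gives the energies, at B3LYP-D3/TZVP; ours, on the set's geometries, are the bond orders and charges, at B3LYP-D3(BJ)/def2-SVP; the set assigned the saddle point to this reaction with a trained classifier, and it reports no path followed from it at a DFT level.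

Solution. Read the two sides as drawn. In the reactant `NOC(=O)[CH:7]=[C:2]=O`, C7 is double-bonded to the ketene carbon C2, which is in turn double-bonded to oxygen; C7 also bears one hydrogen and the ester carbonyl. The partner `[CH4:5]` offers only bonds between C5 and hydrogen, one of them to H5. In the product `NOC(=O)[CH2:7][C:2](=O)[CH3:5]`, C2 is a ketone carbon that bears the methyl carbon C5, and C7 is a methylene carbon that bears the former H5. Four bonds therefore change as drawn. C5-H5 breaks. C5-C2 forms. C7-H5 forms. The double bond C7-C2 drops to a single bond.

What kind of transition state does that imply? The reacting atoms C7, C2, C5 and H5 are joined one to the next by the four changing bonds, so they close a ring of four atoms, in which H5 sits between C5 and C7.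

Where do the atoms of this ring stand at the saddle point? The calculation gives 1.59 Å for C7-H5 and 1.77 Å for C5-C2 and 1.45 Å for C5-H5 at the transition state.

How far has each bond changed in that picture? For the meaning of the terms, bond orders are Wiberg bond orders in the IAO basis and charges are IAO charges, at B3LYP-D3(BJ)/def2-SVP on the data set's geometries. For the bond that is given up, the calculation finds that C5-H5 has made 72% of its change in bond order at the transition state. For the two new bonds it finds that C5-C2 has made 61% of its change in bond order, while C7-H5 has made 28% of its change in bond order. Across the ring, the three forming and breaking bonds have made 54% of their change in bond order on average, and the transition state is central. The former double bond shows a C7-C2 bond order of 1.24 at the transition state.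

How is the charge spread over the hydrogen and its two carbon neighbours? The calculation puts a charge of 0.32 e on H5, beside a charge of -0.49 e on C5 and a charge of -0.35 e on C7.

How high is the saddle point? The calculation gives a barrier in electronic energy at B3LYP-D3/TZVP in the gas phase (above the separate reactants, each as the data set optimised it on its own) that comes to 66.6 kcal/mol.

Where does the product lie? The calculation gives a reaction energy in electronic energy at B3LYP-D3/TZVP in the gas phase (between the molecules of the two sides, each as the data set optimised it on its own) that comes to -17.4 kcal/mol.

What does the way back cost? The calculation gives a reverse barrier of 84.0 kcal/mol in electronic energy at B3LYP-D3/TZVP in the gas phase (above the product as the data set optimised it on its own).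

The answer: a barrier of 66.6 kcal/mol in electronic energy at B3LYP-D3/TZVP in the gas phase (above the separate reactants, each as the data set optimised it on its own); C7-H5 at 1.59 Å and C5-C2 at 1.77 Å and C5-H5 at 1.45 Å at the transition state.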